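Here is my step, `CC[C:4](C)=[N+:3]=[N-:1].CC(=O)O[CH:2]=[CH2:7]>>CC[C@@:4]1(C)[N:3]=[N:1][CH2:7][C@H:2]1OC(C)=O`: how far along its path does the saddle point lie, and does that go with the other steps of its kind?

Let us start with the bonds. Two have to be made, C4-C2 and N1-C7. Alongside them, C4-N3 drops to a single bond, and C2-C7 drops to a single bond as well. No bond has to come apart altogether. As drawn, from left to right, this step is a 1,3-dipolar cycloaddition of a diazo compound to an alkene.

Now take the two molecules one at a time. The diazo compound `CC[C:4](C)=[N+:3]=[N-:1]` has a chain of three reacting atoms: C4, N3 and N1. C4 is the carbon end of that chain, and it carries a methyl group and an ethyl group and no hydrogen. N3, in the middle, bears the formal positive charge. N1, at the other end, bears the formal negative charge and has no further group on it.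

The alkene `[CH2:7]=[CH:2]OC(C)=O` has its double bond between C2 and C7. C2 carries one hydrogen and the oxygen of an acetate group, whose carbonyl carbon is bound to that oxygen and has a methyl group beyond it. C7 is a methylene end with two hydrogens and no other group.

Pair the ends as the drawing does. The new bond C4-C2 joins the two carbons that carry groups, and the new bond N1-C7 joins the nitrogen end to the methylene end. In the product `CC[C@@:4]1(C)[N:3]=[N:1][CH2:7][C@H:2]1OC(C)=O`, C4 has four neighbours, none of them a hydrogen: its methyl group, its ethyl group, N3 and C2. C2 has C4, C7, the acetate oxygen and its hydrogen, and C7 keeps both its hydrogens. N3 and N1 are joined by a double bond in the drawn product, as they are in the drawn diazo compound, and the formal charges on them are gone. The product's ring runs through C4, N3, N1, C7 and C2, and both C4 and C2 are drawn as stereocentres there. No bond inside the methyl, ethyl or acetate groups changes. At the saddle point the reacting atoms form a ring of five atoms.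

At B3LYP-D3(BJ)/def2-SVP in the gas phase: electronic energies, counted from the complex of the two partners; a bond's progress is the share made of its change in Wiberg bond order between the path's two ends. The step has a barrier of 14.5 kcal/mol and a reaction energy of -29.4 kcal/mol. At the saddle point C4-C2 measures 2.25 Å (bond order 0.34) and N1-C7 measures 2.24 Å (bond order 0.32). 34%: so far, on the mean, the two forming bonds have come at the saddle point; over 657 steps of the class, computed alike, the median is 34%, and the middle eight tenths run from 27% to 39%: this step lies inside that span. Up to a reaction energy of -23.3 kcal/mol, their median, these steps make up the more downhill half, with saddle points at a median of 32%; the other half at 37%: in this class the bonds have come less far at the saddle points of the more downhill steps; this step is of the more downhill half. Three classes, computed alike and ordered by their median reaction energies, each with that median and, behind it, the median of how far the bonds have come at its saddle points: 166 steps of the kind an intramolecular Diels-Alder reaction: -36.3 kcal/mol, 35%; this step's own class, 657 steps: -23.3 kcal/mol, 34%; 71 steps of the kind a 1,3-dipolar cycloaddition of nitrous oxide to an alkene: +0.9 kcal/mol, 42%. In this step's class the bonds have come within 7 points of the class's median in eight of ten or more of the steps: so much to allow for on a next step of the class; less far the more downhill that next step is. For steps of this kind the more reliable ωB97M-V/def2-TZVP puts the reaction energy about 8 kcal/mol lower than B3LYP-D3(BJ)/def2-SVP does, which would make it about -37 kcal/mol for this step. At ωB97M-V/def2-TZVP the median reaction energy for this step's class would be about -31 kcal/mol in place of -23.3 kcal/mol. At ωB97M-V/def2-TZVP the median reaction energy for the 1,3-dipolar cycloaddition of nitrous oxide to an alkene would be about -5 kcal/mol in place of +0.9 kcal/mol, so over half of the steps counted for it are downhill, not uphill.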